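Notes to self, start with what sits on the reacting atoms in `C[C:7]#[N+:3][CH2-:9].CN(C)/[CH:2]=[CH:5]/C=O>>CN(C)[C@@H:2]1[CH2:9][N:3]=[C:7](C)[C@H:5]1C=O`. As drawn, from left to right, this step is a 1,3-dipolar cycloaddition of a nitrile ylide to an alkene. In the nitrile ylide, `C[C:7]#[N+:3][CH2-:9]`, C7 carries a methyl group and no hydrogen, and a triple bond joins it to N3. N3 has the formal positive charge and a single bond to C9. C9 is a methylene end with the formal negative charge. The alkene is `CN(C)/[CH:2]=[CH:5]/C=O`, and its double bond runs between C2 and C5. C2 carries a dimethylamino group and one hydrogen, with the amine nitrogen directly on the reacting carbon. C5 carries a formyl group and one hydrogen, with the carbonyl carbon directly on the reacting carbon. As drawn, the dimethylamino and formyl groups are trans across the double bond.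

Two bonds form. C7-C5 forms between the methyl-bearing end of the ylide and the formyl-bearing alkene carbon. C9-C2 forms between the methylene end and the amine-bearing alkene carbon. C5-C2 drops to a single bond. Nothing leaves: every heavy atom of both molecules ends up in one product.

That product is `CN(C)[C@@H:2]1[CH2:9][N:3]=[C:7](C)[C@H:5]1C=O`, and what is new in it is a five-membered ring, running C2, C9, N3, C7, C5 and back to C2. A double bond now links N3 and C7, and the formal charges are gone. C7 holds its methyl group, and C9 is a ring methylene. C2 has its dimethylamino group and one hydrogen, C5 has its formyl group and one hydrogen, and both are now stereocentres.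

Both barriers count from the separated molecules, at B3LYP-D3(BJ)/def2-SVP in the gas phase, with geometries and harmonic frequencies of that level; in this class two molecules meet at the saddle point. Added here is the change in zero-point energy, the energy that a molecule's vibrations keep even at absolute zero. This reaction's barrier: 7.4 kcal/mol in electronic energy, 7.8 kcal/mol with zero-point energy; the correction is +0.4 kcal/mol. Four in five of 104 counted reactions of the class show a correction from +1.0 kcal/mol to +1.6 kcal/mol, median +1.4 kcal/mol. Adding 1.4 kcal/mol to the electronic barrier of each of these reactions gave the one with zero-point energy to within 0.4 kcal/mol in at least four cases in five: the margin to keep. Here: 7.4 kcal/mol plus 1.4 kcal/mol makes 8.8 kcal/mol, against 7.8 kcal/mol computed: 1.0 kcal/mol apart, outside the margin.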